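How high is the barrier of this step, and is there one number for it?

Let us read the structures first: `c1(Nc2nc(C(F)(F)F)c(C[N:2](CCC)Cc3ccncc3)s2)c(cc(Cl)cc1Cl)Cl.[CH2:7](C=C)[Br:6]>>C=C[CH2:7][N@+:2](CCC)(Cc1ccncc1)Cc1sc(Nc2c(Cl)cc(Cl)cc2Cl)nc1C(F)(F)F.[Br-:6]`. N2 carries a propyl group and two methylene links, one to a pyridine ring and one to a thiazole ring. That thiazole ring bears a trifluoromethyl group and a nitrogen that joins it to a trichlorophenyl ring. C7 carries Br6 and stands next to a vinyl group. Between the two sides of the arrow, N2-C7 forms and C7-Br6 breaks. On the product side N2 bears four carbon groups and a positive formal charge, and a bromide ion stands beside it. The drawing shows a halide displacement at carbon by a tertiary amine.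

Three questions are open. How high does the saddle point lie? What becomes of that height when electronic energy gives way to free energy? And from which zero is it counted?

To answer them we need a convention: the scale is gas-phase electronic energy, from the separated molecules, save where noted. OrbMol v2 (a neural network potential) yielded the structures and energies. In this convention this step has a barrier of 26.3 kcal/mol above the isolated molecules, in electronic energy. The path started from a single initial conformer.

The treatment of low modes after Grimme gives each vibration an entropy between that of a harmonic oscillator and that of a free rotor, closer to the rotor the softer the vibration, and it leaves zero-point energy and enthalpy harmonic. Free energy (Grimme's treatment of low modes, 298 K, 1 atm) in place of electronic energy raises the barrier measured from the separate molecules by 16.9 kcal/mol. That places the step at a barrier of 43.2 kcal/mol above the isolated molecules, in free energy.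

Last comes the zero, because the same saddle point can be counted from two of them. From the partners' complex the electronic barrier is 10.1 kcal/mol higher than from the separated molecules. Quoted that way, the step has a barrier of 36.4 kcal/mol above the complex of the two partners, in electronic energy. Beside it stands a barrier of 37.9 kcal/mol above the partners' complex, in free energy. The potential imitates ωB97M-V in def2-TZVPD.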